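`C/[CH:5]=[CH:4]\[CH:6]=[CH2:8].N#C[C:2]#[C:9]C#N`

The bonds C8-C2 and C5-C9 have to be made in this step: `C/[CH:5]=[CH:4]\[CH:6]=[CH2:8].N#C[C:2]#[C:9]C#N>>C[C@@H:5]1[CH:4]=[CH:6][CH2:8][C:2](C#N)=[C:9]1C#N`. I read the rest off the two sides. The chain C5, C4, C6, C8 belongs to `[CH2:8]=[CH:6]/[CH:4]=[CH:5]\C`. The atoms C2 and C9 belong to `N#C[C:2]#[C:9]C#N`. C8 ends up joined to C2. C5 ends up joined to C9. No bond is drawn as breaking outright. C4-C5 drops to a single bond. C8-C6 drops to a single bond. C6-C4 rises to a double bond. C2-C9 drops to a double bond. The methyl group stays on C5, and one cyano group stays on each of C2 and C9. The new ring on the right has six atoms: C5, C4, C6, C8, C2 and C9.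

The step drawn here, read from left to right, is a Diels-Alder reaction with an alkyne as the dienophile.

Now I fix the structures. I take one set, the saddle point and the minima on both sides, optimised at B3LYP-D3(BJ)/def2-SVP in the gas phase. At the saddle point the reacting atoms form a ring of six atoms. Every other level I use is a single point on those structures. How high is the barrier? How far does that number differ from level to level? And how far does the reaction energy differ? I take the levels by name: B3LYP/def2-SVP, then B3LYP-D3(BJ)/def2-TZVP, then M06-2X/6-31G(d).

Energies are given in electronic energy at B3LYP-D3(BJ)/def2-SVP in the gas phase and a barrier is counted from the separated molecules, unless something else is named. I begin with the shifts. In electronic energy in the gas phase, the change from B3LYP-D3(BJ)/def2-SVP to B3LYP/def2-SVP//B3LYP-D3(BJ)/def2-SVP raises the barrier, counted from the separated molecules, by 9.6 kcal/mol. The next name in my order keeps the functional and swaps the basis set. In electronic energy in the gas phase, the change from B3LYP-D3(BJ)/def2-SVP to B3LYP-D3(BJ)/def2-TZVP//B3LYP-D3(BJ)/def2-SVP raises the barrier, counted from the separated molecules, by 1.4 kcal/mol. The third name carries another functional and another basis set. In electronic energy in the gas phase, the change from B3LYP-D3(BJ)/def2-SVP to M06-2X/6-31G(d)//B3LYP-D3(BJ)/def2-SVP raises the barrier, counted from the separated molecules, by 2.2 kcal/mol.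

Now the barriers themselves, in the same order. I start from the level of the geometry, where the calculation gives a 14.9 kcal/mol barrier above the separated molecules, in electronic energy at B3LYP-D3(BJ)/def2-SVP in the gas phase. My second entry is a 24.5 kcal/mol barrier above the separated molecules, in electronic energy at B3LYP/def2-SVP//B3LYP-D3(BJ)/def2-SVP in the gas phase. Beside it I write a 16.3 kcal/mol barrier above the separated molecules, in electronic energy at B3LYP-D3(BJ)/def2-TZVP//B3LYP-D3(BJ)/def2-SVP in the gas phase. The last single point yields a 17.1 kcal/mol barrier above the separated molecules, in electronic energy at M06-2X/6-31G(d)//B3LYP-D3(BJ)/def2-SVP in the gas phase.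

Now the far end of the path. On the right, the ring is closed and both new bonds are in place. I keep the same order of levels. For the level of the geometry I note a reaction energy that comes to -66.3 kcal/mol between the separate, relaxed molecules of the two sides, in electronic energy at B3LYP-D3(BJ)/def2-SVP in the gas phase. My second entry here is a reaction energy that comes to -57.6 kcal/mol between the separate, relaxed molecules of the two sides, in electronic energy at B3LYP/def2-SVP//B3LYP-D3(BJ)/def2-SVP in the gas phase. Then I write a reaction energy that comes to -61.3 kcal/mol between the separate, relaxed molecules of the two sides, in electronic energy at B3LYP-D3(BJ)/def2-TZVP//B3LYP-D3(BJ)/def2-SVP in the gas phase. The last single point yields a reaction energy that comes to -72.7 kcal/mol between the separate, relaxed molecules of the two sides, in electronic energy at M06-2X/6-31G(d)//B3LYP-D3(BJ)/def2-SVP in the gas phase. Outside that comparison, ωB97M-V/def2-TZVP, which benchmarks usually find more accurate, gives this step a barrier of 19.5 kcal/mol and a reaction energy of -71.4 kcal/mol on the same geometries.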